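`COC(=O)[C:7]1=[CH:4]C[CH:8]=[CH:6]1.c1coc(C[CH:9]=[O:2])n1`

I start with the ring of six reacting atoms, C4, C7, C6, C8, O2 and C9, in the step `COC(=O)[C:7]1=[CH:4]C[CH:8]=[CH:6]1.c1coc(C[CH:9]=[O:2])n1>>COC(=O)[C:7]1=[CH:6][C@@H:8]2C[C@H:4]1[C@@H:9](Cc1ncco1)[O:2]2`. The step drawn here, read from left to right, is a hetero-Diels-Alder reaction of a diene with a heterodienophile. I read the structures. C4 and C7 share a double bond, C6 and C8 share another, and C7 carries the ester group. A methylene group bridges C4 and C8 in a five-membered ring. C9 and O2 are the carbonyl carbon and oxygen of the second molecule. Two bonds form: C4-C9 and C8-O2. C7-C6 rises to a double bond. C4-C7, C6-C8 and C9-O2 each drop to a single bond.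

How high is the climb to the saddle point? How far does that number move with the kind of energy, with the level and with the medium? I fix the convention: energies are given in electronic energy at ωB97M-V/def2-TZVP//B3LYP-D3(BJ)/def2-SVP in the gas phase and a barrier is counted from the separated molecules, unless something else is named. On that footing the step faces a barrier that comes to 19.6 kcal/mol in electronic energy above the separated molecules at ωB97M-V/def2-TZVP//B3LYP-D3(BJ)/def2-SVP in the gas phase.

Now the kind of energy. With zero-point energy I reach a barrier that comes to 22.0 kcal/mol in electronic energy with zero-point energy above the separated molecules at ωB97M-V/def2-TZVP//B3LYP-D3(BJ)/def2-SVP in the gas phase. Enthalpy gives a barrier that comes to 21.2 kcal/mol in enthalpy above the separated molecules at ωB97M-V/def2-TZVP//B3LYP-D3(BJ)/def2-SVP in the gas phase. The free energy of activation is the difference in Gibbs free energy between the saddle point and the separated molecules at a given temperature and standard state. The harmonic treatment gives a barrier that comes to 35.6 kcal/mol in free energy (harmonic, 1 atm) above the separated molecules at ωB97M-V/def2-TZVP//B3LYP-D3(BJ)/def2-SVP in the gas phase. The low-mode treatment gives a barrier that comes to 36.7 kcal/mol in free energy (low modes after Grimme, 1 atm) above the separated molecules at ωB97M-V/def2-TZVP//B3LYP-D3(BJ)/def2-SVP in the gas phase. I move the standard state next. The harmonic treatment now gives a barrier that comes to 33.7 kcal/mol in free energy (harmonic, 1 M) above the separated molecules at ωB97M-V/def2-TZVP//B3LYP-D3(BJ)/def2-SVP in the gas phase. The low-mode treatment now gives a barrier that comes to 34.8 kcal/mol in free energy (low modes after Grimme, 1 M) above the separated molecules at ωB97M-V/def2-TZVP//B3LYP-D3(BJ)/def2-SVP in the gas phase.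

I go back to the bare electronic energy and change the level. On the geometries optimised at B3LYP-D3(BJ)/def2-SVP, the saddle point's and those of the minima on both sides, the barrier in electronic energy above the separated molecules in the gas phase comes to 15.1 kcal/mol at B3LYP-D3(BJ)/def2-SVP, 23.3 kcal/mol at B3LYP/6-31G(d), 19.3 kcal/mol at B3LYP-D3(BJ)/def2-TZVP, 17.1 kcal/mol at M06-2X/6-31G(d) and 19.6 kcal/mol at ωB97M-V/def2-TZVP. Three shifts come next, one at a time. With B3LYP-D3(BJ)/def2-SVP as the reference, B3LYP/6-31G(d)//B3LYP-D3(BJ)/def2-SVP gives a barrier, counted from the separated molecules, that is 8.2 kcal/mol higher, in electronic energy in the gas phase. Then, with B3LYP-D3(BJ)/def2-SVP as the reference, B3LYP-D3(BJ)/def2-TZVP//B3LYP-D3(BJ)/def2-SVP gives a barrier, counted from the separated molecules, that is 4.2 kcal/mol higher, in electronic energy in the gas phase. And then, with B3LYP-D3(BJ)/def2-SVP as the reference, M06-2X/6-31G(d)//B3LYP-D3(BJ)/def2-SVP gives a barrier, counted from the separated molecules, that is 2.0 kcal/mol higher, in electronic energy in the gas phase.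

Two continuum solvents remain, each under two models. For the first solvent, the barrier, counted from the separated molecules, rises by 2.2 kcal/mol on the way from the gas phase into a conductor-like polarizable continuum model of acetonitrile, at B3LYP-D3(BJ)/def2-SVP, in electronic energy. Under its second model, the barrier, counted from the separated molecules, rises by 2.7 kcal/mol on the way from the gas phase into the SMD (solvation model based on density) continuum model of acetonitrile, at B3LYP-D3(BJ)/def2-SVP, in electronic energy. For the other solvent, the barrier, counted from the separated molecules, rises by 1.1 kcal/mol on the way from the gas phase into a conductor-like polarizable continuum model of toluene, at B3LYP-D3(BJ)/def2-SVP, in electronic energy. Under its second model, the barrier, counted from the separated molecules, rises by 1.8 kcal/mol on the way from the gas phase into the SMD (solvation model based on density) continuum model of toluene, at B3LYP-D3(BJ)/def2-SVP, in electronic energy.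

Where does the step lead? The step ends with a reaction energy of -3.0 kcal/mol in electronic energy between the minima at the two ends of the path at B3LYP-D3(BJ)/def2-SVP in the gas phase. It also has a reaction energy of -7.9 kcal/mol in electronic energy between the minima at the two ends of the path at ωB97M-V/def2-TZVP//B3LYP-D3(BJ)/def2-SVP in the gas phase. The transition state computed for this step is the exo one.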